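`Br[C:1]([CH:10]=[C:6]=[O:9])=[O:7].[CH2:4]=[O:3]`

One group changes between the two structures: the bromo group on C1 of `[O:9]=[C:6]=[CH:10][C:1](=[O:7])Br` gives way to the 4-bromophenyl group on C1 of `O=C=CC(=O)c1ccc(Br)cc1`. Everything else stays the same, and the partner in both cases is `C=O`. The bromo member runs as `Br[C:1]([CH:10]=[C:6]=[O:9])=[O:7].[CH2:4]=[O:3]>>Br[C:1]1=[CH:10][C:6](=[O:9])[O:3][CH2:4][O:7]1`, and the 4-bromophenyl member goes the same way. The product `O=C1C=C(Br)OCO1` is a six-membered ring.

Two new bonds form in this step, O7-C4 and C6-O3, while C6-C10 and O3-C4 drop to single bonds. C1 takes on no new partner itself, but its bonds do change: O7-C1 drops to a single bond and C1-C10 rises to a double bond. The swapped group therefore stands on an atom in the thick of the reaction, right next to O7, which picks up one of the new bonds.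

How high is the barrier with each group on C1? And what does the swap do to each new bond at the transition state?

For the energies, unless something else is named, an energy here is an electronic energy at ωB97M-V/def2-TZVP on geometries from B3LYP-D3(BJ)/def2-SVP in the gas phase, and a barrier is counted from the separated molecules. In the calculation, going from the 4-bromophenyl member to the bromo member raises the barrier in electronic energy above the separated molecules at ωB97M-V/def2-TZVP//B3LYP-D3(BJ)/def2-SVP in the gas phase by 2.3 kcal/mol, from 3.0 kcal/mol to 5.3 kcal/mol.

Now the transition states. For the bonds, by bond order is meant the Wiberg bond order in the IAO basis, at B3LYP-D3(BJ)/def2-SVP. The transition state is early in both members.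

The swap sits on C1, and O7 is bonded to C1. The bond to look at then is O7-C4, the new bond on that oxygen. O7-C4 at the transition state of the 4-bromophenyl member, 2.20 Å, is longer than that bond at the transition state of the bromo member, 2.15 Å. How far has it come? O7-C4 has covered 15% of the way to its product bond order at the transition state of the 4-bromophenyl member, and O7-C4 has covered 20% of the way to its product bond order at the transition state of the bromo member.

Next comes the other new bond, C6-O3, at the other end of the chain of C1, C10 and C6. C6-O3 at the transition state of the 4-bromophenyl member, 2.17 Å, is longer than that bond at the transition state of the bromo member, 1.93 Å. As to how far that bond has come, the share of its change in bond order that C6-O3 has made at the transition state of the 4-bromophenyl member, 16%, is smaller than that at the transition state of the bromo member, 31%.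

Now each structure on its own, with its two new bonds side by side. With the 4-bromophenyl group, O7-C4 at the transition state of the 4-bromophenyl member, 2.20 Å, and C6-O3, 2.17 Å, are about the same. With the bromo group, O7-C4 at the transition state of the bromo member, 2.15 Å, is longer than C6-O3, 1.93 Å.

Where does the step end? The reaction energy in electronic energy between the separate, relaxed molecules of the two sides at ωB97M-V/def2-TZVP//B3LYP-D3(BJ)/def2-SVP in the gas phase for the 4-bromophenyl member, -34.9 kcal/mol, is lower than that for the bromo member, -24.6 kcal/mol.

Does the C6-O3 distance at the transition state go along with the barrier in this pair?

In this pair the lower barrier in electronic energy above the separated molecules at ωB97M-V/def2-TZVP//B3LYP-D3(BJ)/def2-SVP in the gas phase goes with the longer C6-O3 distance at the transition state.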